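`CC(C)(C(=O)O)[CH2:7][CH:5]=O`

The bonds change in a ring of four atoms at the saddle point, made up of H5, C5, C7 and H7, and the step as drawn is `CC(C)(C(=O)O)[CH2:7][CH:5]=O>>CC(C)(C(=O)O)[CH:7]=[C:5]=O.[H][H]`. A class here gathers steps in which the same bonds change; in this step a hydrogen-hydrogen bond forms, two carbon-hydrogen bonds break and a carbon-carbon single bond becomes a double bond; its fellow members are steps that start from one molecule, from two public data sets, recomputed here. In the steps of one class the same bonds change and the same ones share an atom; the members have at most 9 non-hydrogen atoms. The reactant is one open-chain molecule with an aldehyde at one end and a carboxylic acid at the other. C5 is the aldehyde carbon: it carries the doubly bonded oxygen, H5 and C7. C7 is a methylene carbon, carrying H7, a second hydrogen, C5 and a quaternary carbon. That quaternary carbon bears two methyl groups and the carboxylic acid group, and no hydrogen. The two hydrogens that react stand on neighbouring carbons, H5 on C5 and H7 on C7. C5-H5 breaks and C7-H7 breaks in the same step, and the new H7-H5 bond makes dihydrogen, the second product. C7-C5 rises to a double bond. The organic product is a ketene: C5 now bears only C7 and the oxygen, with a double bond to each, and C7 bears one hydrogen and the quaternary carbon. In this class one molecule passes through the saddle point; its barriers here are measured from the minimum at the reactant end of the path, at B3LYP-D3(BJ)/def2-SVP, gas phase, on that level's own geometries and harmonic frequencies. The energy that vibrations keep at absolute zero, the zero-point energy, differs between starting point and saddle point: that difference is added to the electronic barrier. This step's barrier goes from 78.4 kcal/mol in electronic energy to 72.5 kcal/mol with zero-point energy: by -5.9 kcal/mol. 87 steps of the class are counted: their median correction is -6.7 kcal/mol, and four of five run from -7.6 kcal/mol to -5.9 kcal/mol; this step's correction lies at the upper end of that range. A margin of 0.9 kcal/mol around the electronic barrier less 6.7 kcal/mol took in at least four in five of these steps: keep it for a further step. On this step the rule predicts 71.7 kcal/mol, the calculation finds 72.5 kcal/mol, 0.8 kcal/mol away, inside the margin.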